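`CO[C:3](C)(C)[C:1]#[N:7]`

What stays the same in both reactions? A quaternary carbon, C3, carries two methyl groups and a cyano group, and the cyano group turns round: C3-C1 breaks, C3-N7 forms, and the nitrile becomes an isonitrile. In full the reaction is `CO[C:3](C)(C)[C:1]#[N:7]>>CO[C:3](C)(C)[N+:7]#[C-:1]` for the methoxy member and `C[C:3](C)(N)[C:1]#[N:7]>>C[C:3](C)(N)[N+:7]#[C-:1]` for the amino member. The one thing changed is the fourth group on C3, methoxy in `COC(C)(C)C#N` and amino in `CC(C)(N)C#N`. That group sits directly on the atom that gives up one bond and takes on another.

What has to be known? How high is each barrier, how far has each bond come at each transition state, and where does the charge sit?

A convention is needed before any energy: energies are given in electronic energy at ωB97M-V/def2-TZVP//B3LYP-D3(BJ)/def2-SVP in the gas phase, unless something else is named, and a barrier is counted from the minimum at the reactant end of the path. In the calculation, going from the amino member to the methoxy member raises the barrier in electronic energy above the minimum at the reactant end of the path at ωB97M-V/def2-TZVP//B3LYP-D3(BJ)/def2-SVP in the gas phase by 4.3 kcal/mol, from 45.6 kcal/mol to 49.9 kcal/mol.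

Does the step end at a different place in the two cases? As computed, the reaction energy in electronic energy between the minima at the two ends of the path at ωB97M-V/def2-TZVP//B3LYP-D3(BJ)/def2-SVP in the gas phase for the amino member, 15.4 kcal/mol, and that for the methoxy member, 15.0 kcal/mol, are about the same. On the position along the path, the transition state is central in both members.

Now the bonds, and for these a definition: by bond order is meant the Wiberg bond order in the IAO basis, by charge the IAO charge, at B3LYP-D3(BJ)/def2-SVP. The varied group stands on C3. The bond to ask about at once is C3-C1, the one that breaks. Here the share of its change in bond order that C3-C1 has made at the transition state of the methoxy member, 75%, is smaller than that at the transition state of the amino member, 83%. What of the new bond C3-N7? For it, the share of its change in bond order that C3-N7 has made at the transition state of the methoxy member, 19%, is larger than that at the transition state of the amino member, 13%. Within each member the two bonds can be set against each other: at the transition state of the methoxy member, C3-C1 is further along than C3-N7, and C3-C1 is further along than C3-N7 at the transition state of the amino member.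

A cyano group on its way from one end to the other raises the question of charge. On the carbon that bears the varied group, the charge on C3 at the transition state of the methoxy member, 0.40 e, is more positive than that at the transition state of the amino member, 0.33 e. On the nitrogen end of the migrating group, the charge on N7 at the transition state of the amino member, -0.38 e, is more negative than that at the transition state of the methoxy member, -0.33 e. On its carbon end, the charge on C1 at the transition state of the methoxy member, -0.26 e, is more positive than that at the transition state of the amino member, -0.32 e.

Does the charge on C1 go along with the barrier in this pair?

In this pair the lower barrier in electronic energy above the minimum at the reactant end of the path at ωB97M-V/def2-TZVP//B3LYP-D3(BJ)/def2-SVP in the gas phase goes with the more negative charge on C1 at the transition state.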